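Let us start with what is drawn. The diene `[CH2:4]=[CH:5][C:9](=[CH2:3])C1CC1` runs C3, C9, C5, C4, and the inner carbon C9 carries a cyclopropyl ring, while both ends are plain methylene groups. The partner `C[N:1]=[O:6]` has a methyl group on N1, and N1 is doubly bonded to O6. In the step C4-N1 forms and C3-O6 forms, C5-C9 rises to a double bond, while C4-C5, C3-C9 and N1-O6 drop to single bonds, and we arrive at `CN1CC=C(C2CC2)CO1`. The reacting atoms make a ring of six at the saddle point, and the path we look at is the exo one.

What would one say from the structures alone? The forecaster reasoned that the nitrogen-oxygen pi bond is weak and that the nitroso group should be a reactive partner. It thought the cyclopropyl group would feed electron density into the diene, and that its place on an inner carbon should leave both ends open. A quick addition was therefore expected. The forecaster argued that two sigma bonds to carbon would replace two pi bonds, so a large release of energy was expected.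

Now we need a convention: unless something else is named, an energy here is an electronic energy at ωB97M-V/def2-TZVP on geometries from B3LYP-D3(BJ)/def2-SVP in the gas phase, and a barrier is counted from the separated molecules. For the climb we then write on the board a barrier in electronic energy above the separated molecules at ωB97M-V/def2-TZVP//B3LYP-D3(BJ)/def2-SVP in the gas phase that comes to 21.6 kcal/mol. On that height, the blind forecast of 11.0 kcal/mol for the barrier in electronic energy above the separated molecules at ωB97M-V/def2-TZVP//B3LYP-D3(BJ)/def2-SVP in the gas phase came out 10.6 kcal/mol too low. Across the whole step the calculation finds a reaction energy in electronic energy between the separate, relaxed molecules of the two sides at ωB97M-V/def2-TZVP//B3LYP-D3(BJ)/def2-SVP in the gas phase that comes to -36.3 kcal/mol. The blind forecast of -31.0 kcal/mol for the reaction energy in electronic energy between the separate, relaxed molecules of the two sides at ωB97M-V/def2-TZVP//B3LYP-D3(BJ)/def2-SVP in the gas phase came out 5.3 kcal/mol too high.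

The same saddle point can be quoted in other kinds of energy, and we go through them in turn. With the vibrations at rest, going from electronic energy to electronic energy with zero-point energy at B3LYP-D3(BJ)/def2-SVP in the gas phase raises the barrier, counted from the separated molecules, by 2.0 kcal/mol. Next, going from electronic energy to enthalpy at B3LYP-D3(BJ)/def2-SVP in the gas phase moves the barrier, counted from the separated molecules, by 0.9 kcal/mol, which counts as about the same. The free energy of activation is the difference in Gibbs energy between the saddle point and the chosen starting point, thermal and entropic terms included. Here it appears as a barrier in free energy (harmonic, 1 atm) above the separated molecules at ωB97M-V/def2-TZVP//B3LYP-D3(BJ)/def2-SVP in the gas phase that comes to 36.2 kcal/mol. Treating the soft vibrations differently, we get a barrier in free energy (low modes after Grimme, 1 atm) above the separated molecules at ωB97M-V/def2-TZVP//B3LYP-D3(BJ)/def2-SVP in the gas phase that comes to 36.6 kcal/mol. Changing the standard state leaves us with a barrier in free energy (harmonic, 1 M) above the separated molecules at ωB97M-V/def2-TZVP//B3LYP-D3(BJ)/def2-SVP in the gas phase that comes to 34.3 kcal/mol.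

Then there is the question of where we start counting. The two molecules can meet in a complex, and from there we have a barrier in electronic energy above the complex of the two partners at ωB97M-V/def2-TZVP//B3LYP-D3(BJ)/def2-SVP in the gas phase that comes to 22.9 kcal/mol. The free energy from that same start is a barrier in free energy (harmonic, 1 atm) above the complex of the two partners at ωB97M-V/def2-TZVP//B3LYP-D3(BJ)/def2-SVP in the gas phase that comes to 28.2 kcal/mol.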